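Look at the two structures with me and follow the forecaster's first thought. The forecaster pictured a cycloaddition in which four atoms of one molecule would meet the double bond of the other. To keep the names straight, partner A is `[CH2:6]=[CH:9][C:7](=[O:8])c1ccco1`, which bears C6, C7, O8 and C9, and partner B is `[CH:1]1=[CH:5]CC1`, which bears C1 and C5. The drawing tells you what has to happen. C6-C5 forms and O8-C1 forms, and that closes a new ring of six atoms next to the four-membered ring that partner B brings along. In the product drawing C6-C9 drops to a single bond, C9-C7 rises to a double bond, C7-O8 drops to a single bond and C5-C1 drops to a single bond.

How did the forecaster go on from there? The forecaster reasoned that the carbonyl group pulls electron density out of the vinyl group, so that the four-atom partner would be the electron-poor one. It thought that the ring alkene would be the richer partner. The forecaster argued that the furyl group would feed density back into the carbonyl group, so it expected no great help for the barrier from that side. What about the two new bonds? The forecaster expected the carbon-carbon bond to be the shorter one at the saddle point, since it thought that the terminal vinyl carbon would carry the largest coefficient of the vacant orbital. The carbon-oxygen contact should, in the forecaster's view, still be much longer there. For the height of the barrier, the forecaster reasoned that only one carbonyl group and no catalyst would be at work. And where on the path would the saddle point lie? The forecaster assumed that the reaction would release energy and that the carbon-oxygen bond would have developed little, so it expected the saddle point to lie on the reactant side.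

Now to the calculation, beginning with the geometry. The reacting atoms form a ring of six atoms at the exo transition state, and the path runs in one stage. How long is the carbon-carbon contact there? The optimised structure has C6-C5 measuring 2.07 Å at the transition state. On that distance, the forecast of 2.08 Å for C6-C5 came out 0.01 Å too long, which counts as a hit. And the contact to oxygen? The same structure shows O8-C1 measuring 2.17 Å. The forecast of 2.55 Å for O8-C1 came out 0.38 Å too long.

You can also ask how the saddle point moves. The vibrational analysis gives a single imaginary frequency of 500i cm-1, and of the stretching of the two forming bonds in the imaginary mode, C6-C5 makes up 74%.

Next comes the energy, and you need a convention for it: unless something else is named, an energy here is an electronic energy with zero-point energy at ωB97M-V/def2-TZVP on geometries from B3LYP-D3(BJ)/def2-SVP in the gas phase, and a barrier is counted from the complex of the two partners. How high is the climb? The computed path has a barrier of 26.3 kcal/mol in electronic energy with zero-point energy above the complex of the two partners at ωB97M-V/def2-TZVP//B3LYP-D3(BJ)/def2-SVP in the gas phase. As for the height, the blind forecast of 24.0 kcal/mol for the barrier in electronic energy with zero-point energy above the complex of the two partners at ωB97M-V/def2-TZVP//B3LYP-D3(BJ)/def2-SVP in the gas phase came out 2.3 kcal/mol too low. At the other end of the path stands a -25.4 kcal/mol reaction energy in electronic energy with zero-point energy between the minima at the two ends of the path at ωB97M-V/def2-TZVP//B3LYP-D3(BJ)/def2-SVP in the gas phase.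

The last question is how far the bonds have come at the saddle point. A word on the terms: by bond order is meant the Wiberg bond order in the IAO basis, by charge the IAO charge, at B3LYP-D3(BJ)/def2-SVP. For the carbon-carbon bond, C6-C5 has covered 44% of the way to its product bond order at the transition state. For the bond to oxygen, O8-C1 has covered 29% of the way to its product bond order. Across both, the two forming bonds have made 36% of their change in bond order on average. Where does that place the saddle point? The blind forecast that the transition state would be early holds: this is an early transition state.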